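Which bonds have to be made and which have to be broken in `C/[CH:3]=[N+:5](/C)[O-:8].COC[C:9](C(F)F)=[O:1]>>COC[C@:9]1(C(F)F)[O:8][N:5](C)[C@H:3](C)[O:1]1`?

As drawn, from left to right, this step is a 1,3-dipolar cycloaddition of a nitrone to a carbonyl group.

Two bonds have to be made, C3-O1 and O8-C9, and each joins an atom of one molecule to an atom of the other. C3 is the carbon of the nitrone and O1 the oxygen of the carbonyl group; O8 is the oxygen of the nitrone and C9 the carbon of the carbonyl group. No atom leaves, and no pair of bonded atoms comes apart. What is lost is the double bond in two places: C3-N5 drops to a single bond, and O1-C9 drops to a single bond.

On the left stand two separate molecules. The first is the nitrone, with a formal positive charge on N5 and a formal negative charge on O8; C3 bears a methyl group and one hydrogen, and N5 bears a methyl group. The second is a ketone, in which C9 bears a methoxymethyl group and a difluoromethyl group.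

On the right stands one neutral molecule with no formal charges, built on a five-membered ring of three oxygen and nitrogen atoms and two carbons. C3 and C9 are stereocentres in this product, each drawn with a defined configuration.

Everything here is at B3LYP-D3(BJ)/def2-SVP in the gas phase, the geometries and harmonic frequencies too; in this class two molecules become one; the two reaction energies told here are taken between the separate, relaxed molecules of the two sides, as the product side's energy less the reactant side's; each species counts as an ideal gas at 1 atm, 298.15 K; what is called the entropy term is minus the temperature times the change of entropy: plus where entropy is lost, minus where it is gained.

This step has an electronic reaction energy of -22.7 kcal/mol; in free energy it stands at -3.5 kcal/mol: a correction of +19.2 kcal/mol.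

+16.4 kcal/mol is the entropy term by itself: two freely moving molecules have become one, which trades translation and rotation for vibration; zero-point energy and thermal enthalpy make up the other +2.8 kcal/mol of the correction.

Taking every class together, over 30,148 computed steps in which two molecules become one, none larger than 28 non-hydrogen atoms, the median correction is +18.1 kcal/mol, four in five from +16.0 kcal/mol to +19.8 kcal/mol; without a class to go by, the rule by the count of molecules gives the estimate: the electronic reaction energy plus 18.1 kcal/mol, with a margin of 2.1 kcal/mol. That count is mostly of cycloadditions, though, and a whole class of any kind can lie outside its margin, often at about 15 kcal/mol.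

Taken by itself, this class has 39 counted steps with a median correction of +18.1 kcal/mol, and +17.3 kcal/mol to +18.9 kcal/mol holds four in five; this step's own correction lies over that range.

The class's rule gives a further step's reaction energy in free energy as its electronic reaction energy plus 18.1 kcal/mol, and its margin is 0.8 kcal/mol, that range's farthest reach from its median, which covers at least four in five of the counted steps; the margins told here describe the correction's spread, not the reaction energy's accuracy.

On this step, by the count of molecules alone, -22.7 kcal/mol plus 18.1 kcal/mol gives -4.6 kcal/mol, which lies 1.1 kcal/mol from the computed -3.5 kcal/mol: inside the count's margin of 2.1 kcal/mol.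

The class's rule yields -22.7 kcal/mol plus 18.1 kcal/mol, that is -4.6 kcal/mol, and leaves 1.1 kcal/mol to the computed -3.5 kcal/mol: outside the class's margin of 0.8 kcal/mol; on this step neither rule is the closer.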